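`COc1cccc(/[N:9]=[C:8](\C)[N-:4][N+:3]#[C:6]C)c1`

Must C6-N9 be made, and what becomes of C6-N3, N4-C8 and C8-N9, in `COc1cccc(/[N:9]=[C:8](\C)[N-:4][N+:3]#[C:6]C)c1>>COc1cccc(-[n:9]2[c:6](C)[n:3][n:4][c:8]2C)c1`?

As drawn, from left to right, this step is a ring closure of an N-imidoyl nitrile imine to a 4H-1,2,4-triazole.

What is the molecule on the left? It is one open chain, read from the aryl end as N9, C8, N4, N3, C6. The drawing gives C8-N9 as a double bond, N4-C8 as a single bond and C6-N3 as a triple bond. N4 bears a formal negative charge and N3 a formal positive charge.

What is the molecule on the right? It is again one molecule, the triazole, and it is drawn with no formal charge on any atom. Its ring has five members: three nitrogen atoms and two carbon atoms.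

Which bonds are new, and which are gone? C6-N9 is the one new bond, and it closes the ring by joining the two ends of the chain. No bond is gone, since each of the others that changes stays between the same two atoms. C8-N9 drops to a single bond. N4-C8 rises to a double bond. Written with localised bonds, C6-N3 drops to a double bond.

What sits at the reacting atoms? C6 bears a methyl group, and so does C8. N9 bears a benzene ring whose methoxy group stands meta to N9.

The two reaction energies told here are taken between the reactant and the product, each at its lowest located minimum, as the product side's energy less the reactant side's; the class is one in which one molecule becomes another; geometries, harmonic frequencies and energies are all computed at B3LYP-D3(BJ)/def2-SVP in the gas phase; each species counts as an ideal gas at 1 atm, 298.15 K. The electronic reaction energy of this step, -52.6 kcal/mol, becomes -48.4 kcal/mol in free energy: the correction amounts to +4.2 kcal/mol. Of this correction +1.3 kcal/mol is zero-point energy and thermal enthalpy and +2.9 kcal/mol the entropy term. For the 14,077 computed steps of whatever class in which one molecule becomes another, the largest with 26 non-hydrogen atoms, the corrections have their median at 0.0 kcal/mol; -1.7 kcal/mol to +2.8 kcal/mol holds four in five; for a step whose class is not counted, that gives: the electronic reaction energy as it stands, margin 2.8 kcal/mol. +4.6 kcal/mol is the median correction of 33 counted steps of this one class; four in five of them lie from +4.1 kcal/mol to +6.1 kcal/mol; this step's own correction lies inside that range. The reaction energy in free energy of a further step of this class is estimated by its electronic reaction energy plus 4.6 kcal/mol, the margin being 1.5 kcal/mol, as far as that range reaches from the median; the two margins come from how far the corrections scatter; the error of the level itself is in neither. Here the rule by the count of molecules leaves -52.6 kcal/mol as it stands, and the calculation gives -48.4 kcal/mol: a gap of 4.2 kcal/mol, outside that rule's margin of 2.8 kcal/mol. The class's rule, worked likewise: -52.6 kcal/mol plus 4.6 kcal/mol gives -48.0 kcal/mol, 0.4 kcal/mol from the computed -48.4 kcal/mol, inside the class's margin of 1.5 kcal/mol; of the two the class's rule lands nearer. B3LYP-D3(BJ)/def2-SVP puts this step's electronic reaction energy too high: on the same geometries ωB97M-V/def2-TZVP gives -59.6 kcal/mol.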